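I start with the drawing: `C[C:8]#[C:5]C.COC(OC)[S:9][OH:1]>>COC(OC)[S@@:9](/[C:5](C)=[CH:8]/C)=[O:1]`.

C8-H1 forms. C5-S9 forms. O1-H1 breaks. So two bonds form and one breaks. C8-C5 is drawn triple on the left and double on the right. H1 leaves O1 and ends on C8. S9 ends on C5. C5 and C8 each carry a methyl group on both sides of the arrow. S9 keeps its carbon with the two methoxy groups. O1 stays on S9, and the sulfur-oxygen link is drawn single on the left and double on the right. Five atoms carry the change: S9, O1, H1, C8 and C5.

As drawn, from left to right, this step is a syn addition of a sulfenic acid to an alkyne over five centres, giving the vinyl sulfoxide.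

Now I list what is open. How high is the saddle point above the two molecules apart? Is that one number or several? How does it move when I change the kind of energy? Where does the step end?

I settle the ground rules now: the level is ωB97M-V/def2-TZVP//B3LYP-D3(BJ)/def2-SVP in the gas phase, the energies are given in electronic energy and a barrier is counted from the separated molecules, unless something else is named. On that footing the calculation gives a 16.6 kcal/mol barrier above the separated molecules, in electronic energy at ωB97M-V/def2-TZVP//B3LYP-D3(BJ)/def2-SVP in the gas phase. That is my starting number, and I go on from it.

Zero-point energy is the vibrational energy a molecule keeps even in its lowest vibrational state. I put that term in and reach a 15.1 kcal/mol barrier above the separated molecules, in electronic energy with zero-point energy at ωB97M-V/def2-TZVP//B3LYP-D3(BJ)/def2-SVP in the gas phase. I note the shift as well: at B3LYP-D3(BJ)/def2-SVP in the gas phase, electronic energy with zero-point energy in place of electronic energy lowers the barrier, counted from the separated molecules, by 1.5 kcal/mol.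

Enthalpy is next, and I write down a 14.5 kcal/mol barrier above the separated molecules, in enthalpy at ωB97M-V/def2-TZVP//B3LYP-D3(BJ)/def2-SVP in the gas phase. Its shift goes beside it: at B3LYP-D3(BJ)/def2-SVP in the gas phase, enthalpy in place of electronic energy lowers the barrier, counted from the separated molecules, by 2.1 kcal/mol.

Free energy is the next stop, and there I have a 27.0 kcal/mol barrier above the separated molecules, in free energy (harmonic, 1 atm) at ωB97M-V/def2-TZVP//B3LYP-D3(BJ)/def2-SVP in the gas phase. The shift for this move is clear too: at B3LYP-D3(BJ)/def2-SVP in the gas phase, free energy (harmonic, 1 atm) in place of electronic energy raises the barrier, counted from the separated molecules, by 10.4 kcal/mol.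

Now the low modes. Their treatment brings me to a 27.3 kcal/mol barrier above the separated molecules, in free energy (low modes after Grimme, 1 atm) at ωB97M-V/def2-TZVP//B3LYP-D3(BJ)/def2-SVP in the gas phase.

Now the standard state. I change it and write a 25.1 kcal/mol barrier above the separated molecules, in free energy (harmonic, 1 M) at ωB97M-V/def2-TZVP//B3LYP-D3(BJ)/def2-SVP in the gas phase. I make both choices at once and arrive at a 25.4 kcal/mol barrier above the separated molecules, in free energy (low modes after Grimme, 1 M) at ωB97M-V/def2-TZVP//B3LYP-D3(BJ)/def2-SVP in the gas phase.

That is one saddle point, and all these barriers belong to it. Now I turn to the end of the path.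

The step shows a -10.5 kcal/mol reaction energy between the minima at the two ends of the path, in electronic energy at B3LYP-D3(BJ)/def2-SVP in the gas phase.

The path has a -17.0 kcal/mol reaction energy between the minima at the two ends of the path, in electronic energy at ωB97M-V/def2-TZVP//B3LYP-D3(BJ)/def2-SVP in the gas phase.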